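`O=C1CC[N+:6](=[CH2:4])[N-:7]1.COC[CH:9]=[CH2:5]>>COC[C@H:9]1[CH2:4][N:6]2CCC(=O)[N:7]2[CH2:5]1`

`O=C1CC[N+:6](=[CH2:4])[N-:7]1.C[CH:9]=[CH2:5]>>C[C@@H:9]1[CH2:4][N:6]2CCC(=O)[N:7]2[CH2:5]1`

As drawn, from left to right, either reaction is a 1,3-dipolar cycloaddition of an azomethine imine to an alkene.

The azomethine imine is the same in the methoxymethyl member and the methyl member. It is a five-membered ring of N6, N7, a carbonyl carbon and two methylene carbons: N7 is bonded to the carbonyl carbon, and the two methylene carbons link that carbonyl carbon to N6. N6 carries the formal positive charge and a double bond to the exocyclic methylene carbon C4; N7 carries the formal negative charge. The alkene in each member has a terminal methylene carbon, C5, double-bonded to C9, which bears one hydrogen and one substituent. In both reactions two bonds form, C4-C9 and N7-C5; C4-N6 drops to a single bond, and C9-C5 drops to a single bond. The one group that is changed stands directly on C9, an atom that gains a bond. In the methoxymethyl member it is a methoxymethyl group, joined to C9 through its methylene carbon, which carries the ether oxygen; in the methyl member it is a methyl group. Each product is neutral and has two five-membered rings sharing the bond between N6 and N7: the original ring with its carbonyl group, and a new ring of C4, N6, N7, C5 and C9, where C9 is a stereocentre bearing the changed group.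

At 1.0 kcal/mol or less a gap counts as too close to call; both members' barriers are counted from the separated molecules; every barrier below is computed at B3LYP-D3(BJ)/def2-SVP in the gas phase; one set of geometries, from B3LYP-D3(BJ)/def2-SVP, serves both kinds of energy, and the harmonic frequencies come from there too; a free energy here means 298.15 K and an ideal gas at 1 atm for every molecule; two freely moving molecules have become one body at the saddle point, which trades translation and rotation for vibration, and the free energy counts this trade where the electronic energy does not. Each member's transition state is the endo one; the exo paths are not compared here.

In electronic energy, the methoxymethyl member has a barrier of 4.3 kcal/mol and the methyl member one of 7.9 kcal/mol; between the two lies a gap of 3.6 kcal/mol, the methoxymethyl member being the lower.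

In free energy the barrier is 20.1 kcal/mol for the methoxymethyl member and 22.9 kcal/mol for the methyl member: the two lie 2.8 kcal/mol apart, and the methoxymethyl member has the lower barrier.

From electronic energy to free energy the methoxymethyl member's barrier moves by +15.8 kcal/mol and the methyl member's by +15.0 kcal/mol; the gap between the two, counted as the methyl member's barrier less the methoxymethyl member's, changes from +3.6 kcal/mol to +2.8 kcal/mol, by 0.8 kcal/mol.

For the 94 pairs counted in this class, which 113 reactions make up, a single barrier moves by a median of 15.2 kcal/mol, the gap of a pair by a median of 0.5 kcal/mol, signs left aside; eight of ten gaps stay within 1.0 kcal/mol; 63 of the pairs have a gap that is called in electronic energy: in free energy the order is kept in 57 of these, turned round in none and too close to call in 6; this pair is one of those counted.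

For a further pair of this class, take the gap in electronic energy as the estimate of the gap in free energy, usually to within 1.0 kcal/mol; the barriers themselves move at least twice as far: 15.2 kcal/mol in the median against 0.5 kcal/mol; the 1.0 kcal/mol comes from the spread of the gaps' moves and says nothing of the error of the harmonic treatment.

This pair's gap moves by 0.8 kcal/mol, within the allowance of 1.0 kcal/mol; the pair's order holds: the methoxymethyl member has the lower barrier in electronic energy and in free energy.

How often such an estimate holds was counted on some computed cases of the class; for further cases it may hold less often.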